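`CCC[C:7]#[N+:6][N-:8]/[C:4](C)=[N:5]/C(C)C`

A: A propyl group sits on C7, a methyl group on C4 and an isopropyl group on N5. The reacting chain runs C7, N6, N8, C4, N5, with N6 carrying the formal positive charge and N8 the formal negative one. The step as drawn is `CCC[C:7]#[N+:6][N-:8]/[C:4](C)=[N:5]/C(C)C>>CCC[c:7]1[n:6][n:8][c:4](C)[n:5]1C(C)C`.

B: What kind of step is this?

A: As drawn, from left to right, this step is a ring closure of an N-imidoyl nitrile imine to a 4H-1,2,4-triazole.

B: Then read the bonds off the drawing. In the reactant C7-N6 is drawn triple, N8-C4 single and C4-N5 double. The product side draws those atoms as one ring, so C7-N6, N8-C4 and C4-N5 all stand in it.

A: One bond forms, C7-N5, and it joins the two ends of the chain. The product holds a five-membered ring and no formal charges. In the ring N5 is bonded to both C7 and C4, so the isopropyl-bearing nitrogen lies between the carbons that bear the propyl and methyl groups. N6 and N8 bear no substituent, and they end up as the two neighbouring ring nitrogens.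

B: The two ends of the chain are the propyl-bearing carbon and the isopropyl-bearing nitrogen, then. We need numbers for that closure.

A: Two conventions for those numbers. Unless something else is named, an energy here is an electronic energy at B3LYP-D3(BJ)/def2-SVP in the gas phase and a barrier is counted from the minimum at the reactant end of the path. Bond orders are Wiberg bond orders in the IAO basis.

B: Where does the transition state lie?

A: 14% of the stretch of the path in which the bonds change lies before the transition state. The bond to look at is C7-N5, and the point at 14% of the stretch of the path in which the bonds change has an electronic energy at B3LYP-D3(BJ)/def2-SVP in the gas phase of 5.6 kcal/mol above the minimum at the reactant end of the path, with 2.49 Å for C7-N5 (bond order 0.18).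

B: How high is the barrier?

A: The calculation gives a barrier that comes to 5.6 kcal/mol in electronic energy above the minimum at the reactant end of the path at B3LYP-D3(BJ)/def2-SVP in the gas phase. Beside it stands a barrier that comes to 3.8 kcal/mol in electronic energy above the minimum at the reactant end of the path at ωB97M-V/def2-TZVP//B3LYP-D3(BJ)/def2-SVP in the gas phase.

B: Is the transition state early or late?

A: Judged by how far the bond change has come at the transition state, 11% (under 40% early, over 60% late), the transition state is early; the per cent of the stretch says where it lies on the way, which is another measure. The path has a single stage.

B: Where on the path has C7-N5 made half of its change?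

A: C7-N5 has made half of its change by 56% of the stretch of the path in which the bonds change.

B: On to the stretch beyond the transition state.

A: C7-N5 is again the bond to read, and the point at 75% of the stretch of the path in which the bonds change has an electronic energy at B3LYP-D3(BJ)/def2-SVP in the gas phase of 17.0 kcal/mol below the minimum at the reactant end of the path, with 1.74 Å for C7-N5 (bond order 0.88). The point at 75% of that stretch is not the path's end: its energy stands 36.3 kcal/mol above the minimum at the product end of the path. The step has a reaction energy that comes to -53.3 kcal/mol in electronic energy between the minima at the two ends of the path at B3LYP-D3(BJ)/def2-SVP in the gas phase. On the same geometries the more reliable ωB97M-V/def2-TZVP gives this step a reaction energy of -60.5 kcal/mol.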